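The forecaster saw only the drawn structures, the bonds that change, and the method and medium asked about; it saw no energy, no length and no bond order. The reactant is `C=CO[C@@H](C=C)c1ccc(C#N)cc1`, written with labels as `N#Cc1ccc([C@@H:6]([O:1][CH:5]=[CH2:3])[CH:9]=[CH2:4])cc1`. Oxygen O1 carries two carbon fragments. One is the vinyl group made of C5 and its terminal methylene C3. The other begins at C6, which bears the cyano-substituted aryl ring and is joined through C9 to the terminal methylene C4. In the product `N#Cc1ccc(/[CH:6]=[CH:9]/[CH2:4][CH2:3][CH:5]=[O:1])cc1` the two methylene ends are linked and the oxygen has become part of an aldehyde. As drawn, C3-C4 forms and O1-C6 breaks. In the same step C5-O1 rises to a double bond, C6-C9 rises to a double bond, C3-C5 drops to a single bond and C9-C4 drops to a single bond. The reacting atoms O1, C5, C3, C4, C9 and C6 form a ring of six atoms at the transition state, and the shape asked about is the chair.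

From these structures the forecaster reasoned about the barrier by starting from the plain parent without any aryl group. The forecaster thought that the aryl ring on C6 should stabilise partial radical or cationic character developing there as the bond to oxygen gives way. It reasoned that the cyano group would temper the stabilisation of positive character, but that a benzylic position should still help overall. The barrier was therefore expected to lie somewhat below the value the forecaster assumed for the unsubstituted system. For the geometry, the forecaster pictured a somewhat dissociative chair. The bond from O1 to C6 was expected to be clearly stretched, and the forecaster thought that this stretch would exceed that of the parent. The contact between C3 and C4 was expected to be still long. The forecaster judged that breaking would be roughly as advanced as forming would be incomplete, so it expected a transition state central between the two sides.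

Geometry comes before energy. The optimised saddle point has a single imaginary frequency of 364i cm-1, and the motion along that mode can be divided between the two bonds: C3-C4 makes up 47% of the stretching of the two forming and breaking bonds in the imaginary mode, while O1-C6 makes up 53% of the stretching of the two forming and breaking bonds in the imaginary mode. The carbon-carbon contact is taken up next. The calculation finds a C3-C4 distance of 2.50 Å at the transition state, to be set beside a C3-C4 distance of 1.54 Å at the product end of the path. The blind forecast of 2.25 Å for C3-C4 at the transition state was 0.25 Å too short. The carbon-oxygen bond starts from an O1-C6 distance of 1.42 Å at the reactant end of the path, and the saddle point shows an O1-C6 distance of 1.94 Å at the transition state. On this second length, the forecast of 2.05 Å for O1-C6 was 0.11 Å too long, which counts as a hit.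

Lengths alone do not say how far each bond has come, and bond orders are the measure used for that; bond orders are Wiberg bond orders in the IAO basis and charges are IAO charges, at B3LYP-D3(BJ)/def2-SVP. At the saddle point the ring holds a bond order of 0.24 for C3-C4 at the transition state and a bond order of 0.41 for O1-C6. Expressed as progress, C3-C4 has made 25% of its change in bond order, and O1-C6 has made 56% of its change in bond order. The four bonds that only change their order stand at a bond order of 1.36 for C5-O1, a bond order of 1.30 for C6-C9 and a bond order of 1.57 for C3-C5, with a bond order of 1.62 for C9-C4. For the two main bonds, the two forming and breaking bonds have made 40% of their change in bond order on average, and the computed structure carries a synchronicity of 0.61 at the transition state. As for the course of the change, along the path the bonds change in one stage. Where the saddle point lies between the two sides: the blind forecast that the transition state would be central holds: this is a central transition state.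

The energies remain, and their convention is stated once: what follows is electronic energy at ωB97M-V/def2-TZVP on geometries from B3LYP-D3(BJ)/def2-SVP in the gas phase wherever nothing else is named, with each barrier counted from the reactant at its lowest located minimum. The rearrangement comes with a -20.3 kcal/mol reaction energy in electronic energy between the separate, relaxed molecules of the two sides at ωB97M-V/def2-TZVP//B3LYP-D3(BJ)/def2-SVP in the gas phase. The climb to the chair saddle point comes out as a 30.5 kcal/mol barrier in electronic energy above the reactant at its lowest located minimum at ωB97M-V/def2-TZVP//B3LYP-D3(BJ)/def2-SVP in the gas phase. The blind forecast of 27.0 kcal/mol for the barrier in electronic energy above the reactant at its lowest located minimum at ωB97M-V/def2-TZVP//B3LYP-D3(BJ)/def2-SVP in the gas phase was 3.5 kcal/mol too low.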